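In `O=[C:4]1[CH2:2]/[C:1](=C/OC(F)(F)F)[O:6]1>>O=[C:4]=[CH2:2].FC(F)(F)OC=[C:1]=[O:6]`, the reactant carries a carbonyl oxygen on C4, two hydrogens on C2 and, on C1, an exocyclic double bond to a carbon that bears one hydrogen and a trifluoromethoxy group. As drawn, from left to right, this step is a [2+2] cycloreversion of a 4-alkylidene beta-lactone to two ketenes.

How is the reactant `O=[C:4]1[CH2:2]/[C:1](=C/OC(F)(F)F)[O:6]1` built? Its ring has four members: C1, C2, C4 and O6. C2 is the methylene carbon of the ring and links C1 to C4. O6 is the ring oxygen and also links C4 to C1. C4 is a carbonyl carbon, bonded to C2, O6 and the oxygen outside the ring. C1 is bonded to C2, O6 and the alkylidene carbon, and it bears no hydrogen. The trifluoromethoxy group stands on the alkylidene carbon, one carbon away from C1.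

Which bonds change between the labelled atoms? Two ring bonds break, C2-C1 and C4-O6, and these two share no atom. C2-C4 rises to a double bond, and O6-C1 rises to a double bond.

What comes away from the ring? The pair C2 and C4 leaves as the ketene `[CH2:2]=[C:4]=O`: C4 now bears two double bonds, one to C2 and one to its oxygen, and C2 is a methylene end with its two hydrogens. The pair C1 and O6 leaves as the ketene `[O:6]=[C:1]=COC(F)(F)F`: C1 now bears two double bonds as well, one to O6 and one to the carbon that holds the trifluoromethoxy group.

Gas phase, electronic energies, barriers from the reactant at its lowest located minimum; the geometries come from B3LYP-D3(BJ)/def2-SVP.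

This step's barrier is 46.5 kcal/mol at B3LYP-D3(BJ)/def2-SVP and 41.5 kcal/mol at B3LYP-D3(BJ)/def2-TZVP: it moves by -5.0 kcal/mol.

Its class, 42 steps computed alike, has a median of -4.1 kcal/mol for that change, with eight of ten from -4.5 kcal/mol to -3.4 kcal/mol: this step lies under the lower end of that span.

A next step of this class computed alike: its barrier at B3LYP-D3(BJ)/def2-SVP plus the class's median, give or take 0.7 kcal/mol, is what to expect at B3LYP-D3(BJ)/def2-TZVP: it held in eight of ten or more of these steps.

This step's own sum, 42.4 kcal/mol, misses its barrier at B3LYP-D3(BJ)/def2-TZVP by 0.9 kcal/mol: more than the allowance; taken as it is, the barrier at B3LYP-D3(BJ)/def2-SVP misses that at B3LYP-D3(BJ)/def2-TZVP by 5.0 kcal/mol; this step is itself among the 42 steps counted.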